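The ring at the saddle point holds five atoms, and the reaction as drawn shows which: `C/[CH:1]=[S+:7]/[O-:9].COC(=O)[C:2]#[C:3]C(F)(F)F>>COC(=O)[C:2]1=[C:3](C(F)(F)F)[C@H:1](C)[S:7][O:9]1`. C1, S7 and O9 belong to the left-hand molecule, C2 and C3 to the right-hand one. C1 carries a methyl group and a hydrogen and is double-bonded to S7, which bears the formal positive charge; O9, on S7, bears the formal negative charge. C2 carries the ester group, C3 the trifluoromethyl group, and a triple bond joins them.

As drawn, from left to right, this step is a 1,3-dipolar cycloaddition of a sulfine (a thiocarbonyl oxide) to an alkyne.

What has to change can be read from the two sides. C1-C3 forms. O9-C2 forms. C1-S7 drops to a single bond. C3-C2 drops to a double bond.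

Where was this saddle point found? It was optimised at B3LYP-D3(BJ)/def2-SVP, as were the minima on both sides. The other levels, M06-2X/6-31G(d), M06-2X/def2-TZVP and ωB97X-D/def2-TZVP, are single points on those geometries. Two things remain open. How high is the barrier at each of these levels? And how far apart do the numbers lie for this one saddle point?

An energy means nothing until its convention is fixed: barriers are counted from the separated molecules; unless something else is named they are given in electronic energy, in the gas phase, at B3LYP-D3(BJ)/def2-SVP.

What does a change of level do to this barrier? Take the levels one at a time, the pair that share a functional's name in turn, the remaining one at the end.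

Going from B3LYP-D3(BJ)/def2-SVP to M06-2X/6-31G(d)//B3LYP-D3(BJ)/def2-SVP, in electronic energy in the gas phase, raises the barrier, counted from the separated molecules, by 3.3 kcal/mol. With the second basis set, going from B3LYP-D3(BJ)/def2-SVP to M06-2X/def2-TZVP//B3LYP-D3(BJ)/def2-SVP, in electronic energy in the gas phase, raises the barrier, counted from the separated molecules, by 11.1 kcal/mol. For the remaining level, going from B3LYP-D3(BJ)/def2-SVP to ωB97X-D/def2-TZVP//B3LYP-D3(BJ)/def2-SVP, in electronic energy in the gas phase, raises the barrier, counted from the separated molecules, by 13.9 kcal/mol.

Those are shifts, and a shift needs its numbers on either side. How high is the barrier itself? The calculation starts from a barrier in electronic energy above the separated molecules at B3LYP-D3(BJ)/def2-SVP in the gas phase that comes to 3.7 kcal/mol. Next comes a barrier in electronic energy above the separated molecules at M06-2X/6-31G(d)//B3LYP-D3(BJ)/def2-SVP in the gas phase that comes to 7.1 kcal/mol. The third entry is a barrier in electronic energy above the separated molecules at M06-2X/def2-TZVP//B3LYP-D3(BJ)/def2-SVP in the gas phase that comes to 14.8 kcal/mol. The fourth is a barrier in electronic energy above the separated molecules at ωB97X-D/def2-TZVP//B3LYP-D3(BJ)/def2-SVP in the gas phase that comes to 17.6 kcal/mol.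

What of the two ends of the step, the separated molecules on the left and the ring product on the right? The same question has to be put to each level again. The geometry's own level has a reaction energy of -70.5 kcal/mol in electronic energy between the separate, relaxed molecules of the two sides at B3LYP-D3(BJ)/def2-SVP in the gas phase. Beside it stands a reaction energy of -75.2 kcal/mol in electronic energy between the separate, relaxed molecules of the two sides at M06-2X/6-31G(d)//B3LYP-D3(BJ)/def2-SVP in the gas phase. The third entry is a reaction energy of -58.0 kcal/mol in electronic energy between the separate, relaxed molecules of the two sides at M06-2X/def2-TZVP//B3LYP-D3(BJ)/def2-SVP in the gas phase. The fourth is a reaction energy of -54.6 kcal/mol in electronic energy between the separate, relaxed molecules of the two sides at ωB97X-D/def2-TZVP//B3LYP-D3(BJ)/def2-SVP in the gas phase.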